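`CC(=O)c1ccccc1-[n:2]1[n:3][n:1][c:9](C)[n:5]1`

Trust only what is drawn, and the drawing puts a methyl group on C9 and an aryl ring on N2, with an acetyl group ortho on that ring: `CC(=O)c1ccccc1-[n:2]1[n:3][n:1][c:9](C)[n:5]1>>CC(=O)c1ccccc1[N-:2][N+:5]#[C:9]C.[N:3]#[N:1]`. The ring that reacts holds five atoms: N2, N3, N1, C9 and N5. As drawn, from left to right, this step is a loss of dinitrogen from a 2,5-disubstituted tetrazole to a nitrile imine. C9-N1 and N2-N3 break. That leaves N3 and N1 bonded to each other as dinitrogen, and N5 joined to C9 by the triple bond of the drawn product. N2 ends with a formal negative charge and N5 with a formal positive charge.

The forecaster reasoned that the bonds to be broken belong to a delocalized ring and that the step should need activation. The forecaster argued that dinitrogen should supply the driving force, while the nitrile imine should stay high in energy. The forecaster judged that the methyl group and the acetyl group should ease the product side and trim the barrier. The forecaster thought that C9-N1 should stretch first, mistaking it for the weaker of the two bonds, which in such a tetrazole is N2-N3. The forecaster reasoned that this stretch should let C9-N5 begin to acquire triple-bond character. The forecaster expected N2-N3 to come second, reinforced by the lone pair on N2. The forecaster expected one stage on the path, with dinitrogen leaving once both bonds had lengthened. The forecaster reasoned that a barrier high against the reaction energy should put the transition state in a central position.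

Now test all this against the path, where unless something else is named, an energy here is an electronic energy at B3LYP-D3(BJ)/def2-SVP in the gas phase, and a barrier is counted from the minimum at the reactant end of the path. Bond orders are Wiberg bond orders in the IAO basis. Where do C9-N1 and N2-N3 stand on the climb? 23% into the stretch of the path in which the bonds change, the electronic energy at B3LYP-D3(BJ)/def2-SVP in the gas phase stands at 23.4 kcal/mol above the minimum at the reactant end of the path; C9-N1 is 1.40 Å long (bond order 1.14), N2-N3 is 1.76 Å long (0.78).

And which of the two ring bonds moves ahead of the other? The blind forecast that C9-N1 would change before N2-N3 along the path does not hold: along the path N2-N3 changes before C9-N1. N2-N3 is half changed at 32% of the stretch of the path in which the bonds change, and C9-N1 is half changed at 56% of that stretch.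

How many stages does the energy profile have? The blind forecast that the path would run in one stage holds: the path runs in one stage.

Where does the transition state lie? The transition state comes at 62% of the stretch of the path in which the bonds change. The blind forecast that the transition state would be central does not hold: judged by how far the bond changes have come at the transition state, 69% on average (under 40% early, over 60% late), the transition state is late; the per cent of the stretch says where it lies on the way, which is another measure.

How high does that saddle point stand? The calculation finds a barrier in electronic energy above the minimum at the reactant end of the path at ωB97M-V/def2-TZVP//B3LYP-D3(BJ)/def2-SVP in the gas phase that comes to 45.6 kcal/mol. Beside it stands a barrier in electronic energy above the minimum at the reactant end of the path at B3LYP-D3(BJ)/def2-SVP in the gas phase that comes to 36.6 kcal/mol. The blind forecast of 37.0 kcal/mol for the barrier in electronic energy above the minimum at the reactant end of the path at B3LYP-D3(BJ)/def2-SVP in the gas phase came out 0.4 kcal/mol too high, which counts as a hit.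

How much remains of C9-N1 and N2-N3 at the outer limit of the stretch? 100% into the stretch of the path in which the bonds change, the electronic energy at B3LYP-D3(BJ)/def2-SVP in the gas phase stands at 23.6 kcal/mol above the minimum at the reactant end of the path; C9-N1 is 2.39 Å long (bond order 0.07), N2-N3 is 2.49 Å long (0.07). The point at 100% of that stretch is not the path's end: its energy stands 10.1 kcal/mol above the minimum at the product end of the path. The calculation gives a 13.5 kcal/mol reaction energy in electronic energy between the minima at the two ends of the path at B3LYP-D3(BJ)/def2-SVP in the gas phase.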